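Question: which bonds does the step `COC(=O)[CH:4]=[N+:2]=[N-:8].CS[CH:5]=[CH2:9]>>COC(=O)[C@@H:4]1[N:2]=[N:8][CH2:9][C@@H:5]1SC` make and change, what does it build, and what stands at its reacting atoms?

Answer: C4-C5 and N8-C9 have to be made, and neither exists on the left of the arrow; no atom leaves its partner. As drawn, from left to right, this step is a 1,3-dipolar cycloaddition of a diazo compound to an alkene.

On the left stand two molecules. `COC(=O)[CH:4]=[N+:2]=[N-:8]` is methyl diazoacetate: C4 bears one hydrogen and the methyl ester group, and it opens the chain C4, N2, N8, with a formal positive charge on N2 and a formal negative charge on N8. `[CH2:9]=[CH:5]SC` is methyl vinyl sulfide: C5 bears one hydrogen and the methylthio group, C9 is a methylene end, and these two carbons share a double bond.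

On the right stands one neutral molecule, `COC(=O)[C@@H:4]1[N:2]=[N:8][CH2:9][C@@H:5]1SC`, a five-membered ring that runs C4, N2, N8, C9, C5 and back to C4, with a double bond between its two nitrogens. C4-N2 drops to a single bond, and C5-C9 drops to a single bond. The methyl ester group and the methylthio group stand on neighbouring ring carbons, and C4 and C5 are both drawn as stereocentres.

The energies are electronic, in the gas phase; reaction energies are differences between the separate, relaxed molecules of the two sides; the geometries come from B3LYP-D3(BJ)/def2-SVP and stay the same at both levels. At M06-2X/def2-TZVP this step's reaction energy is -27.7 kcal/mol; at ωB97M-V/def2-TZVP it is -31.8 kcal/mol: a shift of -4.1 kcal/mol. Over 719 counted steps of this class, the median shift is -4.3 kcal/mol and eight of ten fall between -4.9 kcal/mol and -3.6 kcal/mol; among those counted, this step lies inside that span. Given a further step of the class, its reaction energy at M06-2X/def2-TZVP less 4.3 kcal/mol stands for the one at ωB97M-V/def2-TZVP, usually to within 0.7 kcal/mol (how far that span reaches from its median); what the margin covers is the shift's spread among the counted steps, not the error of either level. Worked on this step, -27.7 kcal/mol less 4.3 kcal/mol makes -32.0 kcal/mol; the calculation at ωB97M-V/def2-TZVP has -31.8 kcal/mol; the difference, 0.2 kcal/mol, is inside the margin.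

How often such an estimate holds was counted on some computed cases of the class; for further cases it may hold less often.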